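The reactant `Br/[C:7](=[CH:8]/[CH:9]=[CH2:2])[CH:6]=[CH2:1]` is an open chain of six carbon atoms that carries three double bonds, with a bromine atom on C7. C7 is one carbon of the middle double bond; its partner C8 bears only hydrogen. A vinyl group, C6 with the methylene end C1, is attached to C7, and a vinyl group, C9 with the methylene end C2, is attached to C8. The bromine therefore sits on an inner carbon of the chain, next to C6 and C8, and is removed from the two chain ends. The product `Br[C:7]1=[CH:6][CH2:1][CH2:2][CH:9]=[CH:8]1` is a six-membered ring in which C1 and C2 are joined and both are saturated methylene groups. Only one new bond is needed: C2-C1 forms. The remaining changes are shifts within the chain. C2-C9 drops to a single bond, and so do C8-C7 and C6-C1. C9-C8 rises to a double bond, and so does C7-C6. No bond breaks, and the bromine stays on C7, which is a double-bond carbon on both sides of the reaction.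

How high is the saddle point of this ring closure, and how much does the answer depend on the level at which the energy is evaluated? The saddle point and the minima on both sides were optimised at B3LYP-D3(BJ)/def2-SVP, and every other level enters as a single point on those geometries. On the convention for what comes next: unless something else is named, an energy here is an electronic energy at B3LYP-D3(BJ)/def2-SVP in the gas phase, and a barrier is counted from the reactant at its lowest located minimum. At the geometry's own level the closure has a 27.7 kcal/mol barrier in electronic energy above the reactant at its lowest located minimum at B3LYP-D3(BJ)/def2-SVP in the gas phase. The ring closure comes with a reaction energy in electronic energy between the separate, relaxed molecules of the two sides at B3LYP-D3(BJ)/def2-SVP in the gas phase that comes to -17.3 kcal/mol.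

What do the single points give for the same closure? The calculation assigns it a 29.3 kcal/mol barrier in electronic energy above the reactant at its lowest located minimum at B3LYP/def2-SVP//B3LYP-D3(BJ)/def2-SVP in the gas phase. As for the shift, going from B3LYP-D3(BJ)/def2-SVP to B3LYP/def2-SVP//B3LYP-D3(BJ)/def2-SVP, in electronic energy in the gas phase, raises the barrier, counted from the reactant at its lowest located minimum, by 1.6 kcal/mol. The same level yields a reaction energy in electronic energy between the separate, relaxed molecules of the two sides at B3LYP/def2-SVP//B3LYP-D3(BJ)/def2-SVP in the gas phase that comes to -16.2 kcal/mol.

Two single points remain. One of them assigns the ring closure a 26.9 kcal/mol barrier in electronic energy above the reactant at its lowest located minimum at PBE0-D3(BJ)/def2-TZVP//B3LYP-D3(BJ)/def2-SVP in the gas phase. As for its shift, going from B3LYP-D3(BJ)/def2-SVP to PBE0-D3(BJ)/def2-TZVP//B3LYP-D3(BJ)/def2-SVP, in electronic energy in the gas phase, moves the barrier, counted from the reactant at its lowest located minimum, by 0.9 kcal/mol, which counts as about the same. For the two sides of the reaction it returns a reaction energy in electronic energy between the separate, relaxed molecules of the two sides at PBE0-D3(BJ)/def2-TZVP//B3LYP-D3(BJ)/def2-SVP in the gas phase that comes to -20.5 kcal/mol.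

What does the remaining level give for the same saddle point? The calculation finds a 29.9 kcal/mol barrier in electronic energy above the reactant at its lowest located minimum at ωB97X-D/def2-TZVP//B3LYP-D3(BJ)/def2-SVP in the gas phase. Its companion quantity is a reaction energy in electronic energy between the separate, relaxed molecules of the two sides at ωB97X-D/def2-TZVP//B3LYP-D3(BJ)/def2-SVP in the gas phase that comes to -20.1 kcal/mol. Finally, going from B3LYP-D3(BJ)/def2-SVP to ωB97X-D/def2-TZVP//B3LYP-D3(BJ)/def2-SVP, in electronic energy in the gas phase, raises the barrier, counted from the reactant at its lowest located minimum, by 2.1 kcal/mol.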